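The propyl member: `CCC[CH2:3][CH2:1][Se@:6](C)=[O:9]>>CCC[CH:3]=[CH2:1].C[Se:6][OH:9]`. The acetamido member: `CC(=O)N[CH2:3][CH2:1][Se@@:6](C)=[O:9]>>CC(=O)N[CH:3]=[CH2:1].C[Se:6][OH:9]`. The pair shown is made of two reactions of a single class: each time, from left to right as drawn, a selenoxide syn elimination.

The single change between the two structures is the group on C3: a propyl group, bonded through a methylene carbon, in the propyl member, and an acetamido group, bonded through its nitrogen, in the acetamido member. The left-hand side of each reaction holds one molecule, a selenoxide in which Se6 carries O9, a methyl group and C1, while C1 is bonded to C3 and C3 bears H3. The right-hand side holds two molecules: an alkene made up of C3, C1 and the varied group, and a selenium compound in which Se6 keeps the methyl group and O9 bears the former H3. H3-O9 is the new bond; H3-C3 and C1-Se6 are gone. C3-C1, a single bond on the left-hand side, is a double bond on the right-hand side, while Se6-O9 drops from a double bond to a single bond. On both sides the varied group stands on C3, itself an atom whose bonds change.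

Which member has the lower, that is the more negative, reaction energy is said only for differences above 1.0 kcal/mol; for both members the reaction energy is taken between the separate, relaxed molecules of the two sides, right-hand side less left-hand side; structures are not part of the comparison: reactants and products are those optimised at B3LYP-D3(BJ)/def2-SVP for both levels; neither the kind of energy nor the medium changes: each number is an electronic reaction energy in the gas phase. The propyl member has a reaction energy of 2.8 kcal/mol at B3LYP-D3(BJ)/def2-SVP, the acetamido member one of 0.1 kcal/mol: a difference of 2.7 kcal/mol, and the acetamido member lies lower. At B3LYP-D3(BJ)/def2-TZVP, 1.8 kcal/mol is computed as the reaction energy of the propyl member, -0.1 kcal/mol as that of the acetamido member: a difference of 1.9 kcal/mol, and the acetamido member lies lower. The difference, the acetamido member's reaction energy less the propyl member's, is itself a reaction energy: that of a formal exchange, the acetamido member's reaction run forwards and the propyl member's run backwards. The shifts from B3LYP-D3(BJ)/def2-SVP to B3LYP-D3(BJ)/def2-TZVP are -1.0 kcal/mol (the propyl member) and -0.2 kcal/mol (the acetamido member); the difference between the two changes by 0.8 kcal/mol, from -2.7 kcal/mol to -1.9 kcal/mol. The count for this class covers 76 pairs built from 80 reactions: the median sizes are 0.5 kcal/mol for the shift of a reaction energy and 0.3 kcal/mol for the change of a difference; in eight pairs out of ten the change stays at 1.1 kcal/mol or less; a lower member is named at B3LYP-D3(BJ)/def2-SVP in 55 pairs; at B3LYP-D3(BJ)/def2-TZVP that member stays lower in 48, gives way in none, and the call is too close in 7; this pair was itself counted for the class. If a further pair from the class is to be judged, take the difference as it stands at B3LYP-D3(BJ)/def2-SVP and use that value at B3LYP-D3(BJ)/def2-TZVP: eight pairs out of ten stay within 1.1 kcal/mol; in 48 of the 55 ranked pairs the lower member stays the same; one reaction energy alone shifts by 0.5 kcal/mol in the median, more than the 0.3 kcal/mol of a difference but short of double; what is measured is the change of level, not the error of either level. Held against that rule, this pair's difference changes by 0.8 kcal/mol, within the rule's 1.1 kcal/mol; the acetamido member stays the lower member, at B3LYP-D3(BJ)/def2-SVP and at B3LYP-D3(BJ)/def2-TZVP.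

How often such an estimate holds was counted on some computed cases of the class; for further cases it may hold less often.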